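The bonds to be made in `CCC[C:1]#[N+:8][S-:4].c1cc([C:9]#[CH:6])co1>>CCC[c:1]1[n:8][s:4][cH:6][c:9]1-c1ccoc1` are C1-C9 and S4-C6, two new bonds between the partners. No bond comes apart outright. C1-N8 and C9-C6 are each drawn as a triple bond on the left and as a ring bond on the right.

The step drawn here, read from left to right, is a 1,3-dipolar cycloaddition of a nitrile sulfide to an alkyne.

The left-hand partner is `CCC[C:1]#[N+:8][S-:4]`, the nitrile sulfide. Its carbon, C1, carries a straight propyl chain and is triple-bonded to N8. N8 stands between C1 and S4 and bears the formal positive charge, while S4, the end atom, bears the formal negative charge. The reacting ends of this partner are therefore C1 and S4, with N8 in the middle of the chain.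

The other partner is `[CH:6]#[C:9]c1ccoc1`, an alkyne with a free end. C6 carries just a hydrogen. C9 carries a furan ring, attached through a ring carbon that is one atom removed from the ring oxygen.

Now line up the ends. C1 goes to C9 and S4 goes to C6, so the carbon with the propyl chain meets the carbon with the furan ring, and the sulfur meets the carbon with the hydrogen. These two new bonds close a ring through C1, N8, S4, C6 and C9.

The product is `CCC[c:1]1[n:8][s:4][cH:6][c:9]1-c1ccoc1`. It has a five-membered ring made of one sulfur, one nitrogen and three carbons. Going round that ring, sulfur and nitrogen are neighbours, the propyl chain stands on the ring carbon bonded to nitrogen, the furan ring stands on the next carbon, and the hydrogen stands on the carbon bonded to sulfur. C1 keeps its propyl chain, C9 keeps its furan ring, and C6 keeps its hydrogen. The furan ring is drawn the same on both sides of the arrow. The two formal charges of the left-hand partner are gone from the drawn product, and every atom of both partners ends up in it.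

A bond's progress is the share made of its change in Wiberg bond order from end to end of the path; the energies, electronic, in the gas phase, at B3LYP-D3(BJ)/def2-SVP, count from the complex of the two partners. 15.7 kcal/mol is the barrier, -69.6 kcal/mol the reaction energy. At the saddle point C1-C9 measures 2.37 Å (bond order 0.22) and S4-C6 measures 2.58 Å (bond order 0.29). 21%: so far, on the mean, the two forming bonds have come at the saddle point; over 205 steps of the class, computed alike, the median is 18%, and the middle eight tenths run from 16% to 20%: this step lies at the upper edge of that span, within a point of its end. Cut in two at their median reaction energy, -75.4 kcal/mol, these steps part so: the more downhill half has its saddle points at a median of 17%, the other half at 19%: in this class the bonds have come less far at the saddle points of the more downhill steps; this step is of the less downhill half. Over 87 classes computed alike the classes' saddle points lie at a median of 27% in the most downhill third of the classes, by their median reaction energies (-107.9 kcal/mol to -31.5 kcal/mol), of 39% in the middle third and of 51% in the third at the uphill end (-9.5 kcal/mol to +39.7 kcal/mol); this step's class, at -75.4 kcal/mol, stands in the first third; for related steps textbooks know this direction, the more downhill the earlier the saddle point, as the Hammond postulate. In this step's class the bonds have come within 2 points of the class's median in eight of ten or more of the steps: so much to allow for on a next step of the class; less far the more downhill that next step is.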